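`COC(=O)[C@]1(OC(C)=O)C[C@@H:5]2[CH:6]=[N:8][C@@:4]1(C)[N:2]=[N:3]2`

Let us stand at the board and read the groups of this bicyclic compound first. C4 carries a methyl group and is bonded to N2, to N8 and to a ring carbon that holds an ester group and an acetate group. C5 carries one hydrogen and is bonded to N3, to C6 and to a methylene group. These two bridgehead carbons are joined by three bridges: the pair N2 and N3, the pair C6 and N8, and the methylene group with its neighbour that holds the ester and the acetate.

We write the reaction out in full: `COC(=O)[C@]1(OC(C)=O)C[C@@H:5]2[CH:6]=[N:8][C@@:4]1(C)[N:2]=[N:3]2>>COC(=O)[C@]1(OC(C)=O)C[CH:5]=[CH:6][N:8]=[C:4]1C.[N:3]#[N:2]`.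

The step drawn here, read from left to right, is a retro-Diels-Alder loss of dinitrogen from the bicyclic adduct of an azine and an alkene.

Two bonds break, C4-N2 and N3-C5, and N2 and N3 leave as dinitrogen, with N2-N3 rising to a triple bond. In the ring that stays behind, C5-C6 rises to a double bond, C4-N8 rises to a double bond, and C6-N8 drops to a single bond.

How high is the climb, and how much comes back? The forecaster reasoned that a very strong triple bond and a conjugated product would give a large driving force. It concluded that the barrier should be moderate and that the reaction should run strongly downhill.

Before any energy goes on the board, we fix our convention: unless something else is named, an energy here is an electronic energy at ωB97M-V/def2-TZVP on geometries from B3LYP-D3(BJ)/def2-SVP in the gas phase, and a barrier is counted from the reactant at its lowest located minimum. The calculation gives a 9.8 kcal/mol barrier in electronic energy above the reactant at its lowest located minimum at ωB97M-V/def2-TZVP//B3LYP-D3(BJ)/def2-SVP in the gas phase. The blind forecast of 23.0 kcal/mol for the barrier in electronic energy above the reactant at its lowest located minimum at ωB97M-V/def2-TZVP//B3LYP-D3(BJ)/def2-SVP in the gas phase was 13.2 kcal/mol too high.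

That is the bare electronic energy, and now we add terms to it, one kind at a time. Zero-point energy comes in, and we write an 8.0 kcal/mol barrier in electronic energy with zero-point energy above the reactant at its lowest located minimum at ωB97M-V/def2-TZVP//B3LYP-D3(BJ)/def2-SVP in the gas phase. For enthalpy the board carries an 8.3 kcal/mol barrier in enthalpy above the reactant at its lowest located minimum at ωB97M-V/def2-TZVP//B3LYP-D3(BJ)/def2-SVP in the gas phase. Free energy brings a 7.6 kcal/mol barrier in free energy (harmonic, 1 atm) above the reactant at its lowest located minimum at ωB97M-V/def2-TZVP//B3LYP-D3(BJ)/def2-SVP in the gas phase. With the low modes treated differently, we read a 7.7 kcal/mol barrier in free energy (low modes after Grimme, 1 atm) above the reactant at its lowest located minimum at ωB97M-V/def2-TZVP//B3LYP-D3(BJ)/def2-SVP in the gas phase.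

The standard state names the reference concentration of a dissolved species, the one at which its free energy is quoted. On that footing the harmonic treatment yields a 7.6 kcal/mol barrier in free energy (harmonic, 1 M) above the reactant at its lowest located minimum at ωB97M-V/def2-TZVP//B3LYP-D3(BJ)/def2-SVP in the gas phase. The other treatment of the low modes yields a 7.7 kcal/mol barrier in free energy (low modes after Grimme, 1 M) above the reactant at its lowest located minimum at ωB97M-V/def2-TZVP//B3LYP-D3(BJ)/def2-SVP in the gas phase.

Now we keep the geometries and change the level. The barrier in electronic energy above the reactant at its lowest located minimum in the gas phase, always with the saddle point and the minima on both sides as optimised at B3LYP-D3(BJ)/def2-SVP, comes to 6.3 kcal/mol at B3LYP-D3(BJ)/def2-SVP, 6.1 kcal/mol at B3LYP-D3(BJ)/6-31G(d), 8.6 kcal/mol at M06-2X/6-311+G(d,p), 9.8 kcal/mol at ωB97X-D/def2-TZVP and 9.8 kcal/mol at ωB97M-V/def2-TZVP. We take these one at a time against the level of the geometries. Going from B3LYP-D3(BJ)/def2-SVP to B3LYP-D3(BJ)/6-31G(d)//B3LYP-D3(BJ)/def2-SVP, in electronic energy in the gas phase, moves the barrier, counted from the reactant at its lowest located minimum, by 0.2 kcal/mol, which counts as about the same. Next on the board, going from B3LYP-D3(BJ)/def2-SVP to M06-2X/6-311+G(d,p)//B3LYP-D3(BJ)/def2-SVP, in electronic energy in the gas phase, raises the barrier, counted from the reactant at its lowest located minimum, by 2.3 kcal/mol. And for the last entry, going from B3LYP-D3(BJ)/def2-SVP to ωB97X-D/def2-TZVP//B3LYP-D3(BJ)/def2-SVP, in electronic energy in the gas phase, raises the barrier, counted from the reactant at its lowest located minimum, by 3.5 kcal/mol.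

Where does the step lead? The path ends with a -35.3 kcal/mol reaction energy in electronic energy between the minima at the two ends of the path at ωB97M-V/def2-TZVP//B3LYP-D3(BJ)/def2-SVP in the gas phase. The geometry's own level has a -34.2 kcal/mol reaction energy in electronic energy between the minima at the two ends of the path at B3LYP-D3(BJ)/def2-SVP in the gas phase. Separating the products gives a -33.7 kcal/mol reaction energy in electronic energy between the separate, relaxed molecules of the two sides at ωB97M-V/def2-TZVP//B3LYP-D3(BJ)/def2-SVP in the gas phase. The blind forecast of -45.0 kcal/mol for the reaction energy in electronic energy between the separate, relaxed molecules of the two sides at ωB97M-V/def2-TZVP//B3LYP-D3(BJ)/def2-SVP in the gas phase was 11.3 kcal/mol too low.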